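At the reactant end of the path nothing has changed yet. Two molecules are present, each with every bond as drawn, and the whole step is `CO[c:4]1[cH:6][cH:2]c(=O)o[cH:9]1.C[C:1]#[C:8]C=O>>CO[C:4]1=[CH:6][C@@H:2]2C(=O)O[C@H:9]1[C:8](C=O)=[C:1]2C`.

As drawn, from left to right, this step is a Diels-Alder reaction of a 2-pyrone with an alkyne.

Take the pyrone partner, `CO[c:4]1[cH:6][cH:2]c(=O)o[cH:9]1`. Its ring holds six atoms: five carbons and one oxygen. The ring oxygen is bonded to a carbonyl carbon, and these two atoms form the lactone link of the ring. Walking round from that carbonyl carbon, the next atom is C2, which carries a hydrogen. Then comes C6, also with a hydrogen, then C4, which bears the methoxy group, then C9, with a hydrogen. C9 is bonded to the ring oxygen, and that closes the ring. Drawn with localised bonds, C2-C6 and C4-C9 are the double bonds of the ring, and C6-C4 is the single bond between them. C2 and C9 are the two ends of this stretch of four carbons.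

The other partner, `C[C:1]#[C:8]C=O`, is an alkyne with an aldehyde on one end. C1 and C8 are the two carbons of the triple bond. C1 carries a methyl group, and C8 carries the formyl group.

Now the changes, read off the two drawings. C2-C1 forms, joining the carbon beside the lactone carbonyl to the alkyne carbon with the methyl group. C9-C8 forms, joining the carbon beside the ring oxygen to the alkyne carbon with the formyl group. No bond breaks in this step as drawn. C2-C6 drops to a single bond, and C4-C9 drops to a single bond. C6-C4 rises to a double bond. C1-C8 drops from a triple to a double bond.

The product is `CO[C:4]1=[CH:6][C@@H:2]2C(=O)O[C@H:9]1[C:8](C=O)=[C:1]2C`. C2 and C9 are its two bridgehead carbons, each with its hydrogen, and three links of two atoms each run between them. One link is C6 and C4, with the methoxy group on C4. One is the carbonyl carbon and the ring oxygen, the lactone as it was. The third is C1 and C8, with the methyl group on C1 and the formyl group on C8.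

Counted from the complex of the two partners, the energies are electronic, at B3LYP-D3(BJ)/def2-SVP in the gas phase; how far a bond has come is measured by the share made of its change in Wiberg bond order from end to end of the path. This step's barrier is 22.1 kcal/mol and its reaction energy -32.6 kcal/mol. The saddle point in numbers: C2-C1 2.50 Å (bond order 0.22) and C9-C8 2.03 Å (bond order 0.42). 33%: so far, on the mean, the two forming bonds have come at the saddle point; over 234 steps of the class, computed alike, the median is 33%, and the middle eight tenths run from 31% to 35%: this step lies inside that span. These steps split at their median reaction energy, -32.0 kcal/mol: the more downhill half has its saddle points at a median of 32%, the other half at 34%: in this class the bonds have come less far at the saddle points of the more downhill steps; this step is of the more downhill half. Three classes, computed alike and ordered by their median reaction energies, each with that median and, behind it, the median of how far the bonds have come at its saddle points: 81 steps of the kind a gas-phase insertion of a singlet carbene into the O-H bond of a single alcohol molecule: -64.2 kcal/mol, 48%; this step's own class, 234 steps: -32.0 kcal/mol, 33%; 217 steps of the kind an ester pyrolysis (syn elimination of an acid from a carboxylic or carbonic ester): +8.8 kcal/mol, 53%. Within 2 points of the median of this step's class: there lie eight of ten or more of its steps, and so much a next step of the class has to allow for; less far the more downhill that next step is.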